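`C/[N+:6]([CH2-:9])=[CH:2]/C#N.COC[N:4]=[CH2:5]`

One group separates the two reactions: the substituent on C2 of the dipole is a cyano group in one member and a methyl group in the other. The cyano member is drawn `C/[N+:6]([CH2-:9])=[CH:2]/C#N.COC[N:4]=[CH2:5]>>COC[N:4]1[C@H:2](C#N)[N:6](C)[CH2:9][CH2:5]1`, and the methyl member `C/[N+:6]([CH2-:9])=[CH:2]/C.COC[N:4]=[CH2:5]>>COC[N:4]1[C@@H:2](C)[N:6](C)[CH2:9][CH2:5]1`. Each dipole carries a formal plus on N6 and a formal minus on the methylene end C9, with C2 doubly bonded to N6. The partner is the same imine, `[CH2:5]=[N:4]COC`, with a methoxymethyl group on N4. Two bonds form, C2-N4 and C9-C5, and N4-C5 and C2-N6 each drop to a single bond. The new ring holds five atoms: C2, N4, C5, C9 and N6.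

The varied group sits directly on C2, an atom that gains a bond. Does it change the barrier, and in which direction? What happens at each of the forming bonds?

The barrier comes up for an answer now. Unless the sentence names something else, read every energy as electronic energy at ωB97M-V/def2-TZVP on geometries from B3LYP-D3(BJ)/def2-SVP in the gas phase and every barrier as measured from the separated molecules. Each member's transition state is the exo one; the endo paths are not compared here. In the calculation, going from the methyl member to the cyano member raises the barrier in electronic energy above the separated molecules at ωB97M-V/def2-TZVP//B3LYP-D3(BJ)/def2-SVP in the gas phase by 6.7 kcal/mol, from -1.9 kcal/mol to 4.8 kcal/mol. Beside it stands a second pair of barriers: the barrier in electronic energy above the separated molecules at B3LYP-D3(BJ)/def2-SVP in the gas phase for the methyl member, -5.9 kcal/mol, is lower than that for the cyano member, 1.3 kcal/mol.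

The group stands on C2. The bond to look at next is C2-N4: how long is it at each transition state? In the optimised structures, C2-N4 at the transition state of the methyl member, 2.57 Å, is longer than that bond at the transition state of the cyano member, 2.48 Å.

The other forming bond joins the methylene end C9 to the imine carbon C5. For this bond, C9-C5 at the transition state of the cyano member, 2.12 Å, is shorter than that bond at the transition state of the methyl member, 2.20 Å.

How far have the two forming bonds come, and how evenly? The bond orders are of Wiberg's kind, in the IAO basis, at B3LYP-D3(BJ)/def2-SVP. On this measure, the mean share of their change in bond order that the two forming bonds have made at the transition state of the cyano member, 32%, is larger than that at the transition state of the methyl member, 26%. As for the place on the path, the transition state is early in both members. The evenness of the change has its own figure: the synchronicity at the transition state of the methyl member, 0.68, and that at the transition state of the cyano member, 0.70, are about the same.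

Where does each path end? Both paths close the five-membered ring, and the reaction energy in electronic energy between the separate, relaxed molecules of the two sides at ωB97M-V/def2-TZVP//B3LYP-D3(BJ)/def2-SVP in the gas phase for the cyano member, -55.8 kcal/mol, is higher than that for the methyl member, -64.4 kcal/mol.

And the C9-C5 distance at the transition state: does it go along with the barrier in this pair?

In this pair the lower barrier in electronic energy above the separated molecules at ωB97M-V/def2-TZVP//B3LYP-D3(BJ)/def2-SVP in the gas phase goes with the longer C9-C5 distance at the transition state.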